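What does the barrier of this step come to in two kinds of calculation, and what allowance does a next step of its class need?

Begin with the groups that sit on the reacting atoms in the reaction as drawn: `N[C:2](=O)[C@@H:5](N)[C:8](O)=[O:6]>>N[C:2](=O)[O:6]/[C:8](O)=[CH:5]/N`. By its class are meant the steps of two public data sets, computed anew, that share its pattern of bonds formed, broken and changed in order between the same elements. The reactant is an open chain of three carbons, C2, C5 and C8. The middle carbon, C5, bears a hydrogen and an amino group, and with its two different carbon neighbours it is a stereocentre as drawn. On one side of it stands C2, the carbon of a carboxamide group, which bears a carbonyl oxygen and an amino group. On the other side stands C8, the carbon of a carboxylic acid group, which bears a hydroxyl group and the carbonyl oxygen O6. In this molecule C2 and O6 are separate atoms with no bond between them, and C5 and C8 are joined by a single bond.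

Now follow the labels across the arrow. The carboxamide carbon C2 parts from C5 and attaches to O6: C2-O6 forms and C5-C2 breaks. In the same step C5-C8 rises to a double bond and C8-O6 drops to a single bond. In the product, C5 keeps its hydrogen and amino group and is no longer a stereocentre, C8 keeps its hydroxyl group, and O6 bridges C8 and C2, where the carbonyl oxygen and the amino group remain. At the saddle point the reacting atoms C2, C5, C8 and O6 form a ring of four atoms.

The geometries come from B3LYP-D3(BJ)/def2-SVP; the barriers, electronic energies in the gas phase, count from the minimum at the reactant end of the path. The barrier of this step: 72.9 kcal/mol at M06-2X/def2-TZVP; 72.5 kcal/mol at ωB97M-V/def2-TZVP; the move, -0.4 kcal/mol. The class's own record, 241 steps computed alike: a median move of -0.4 kcal/mol, eight of ten from -1.3 kcal/mol to +0.7 kcal/mol: this step lies inside that span. Between M06-2X/def2-TZVP and ωB97M-V/def2-TZVP the class's median move is small, -0.4 kcal/mol: on a next step of this class computed alike it is the allowance that counts: 1.1 kcal/mol around the barrier at M06-2X/def2-TZVP with the median added, as in eight of ten or more of these steps. On this step itself 72.9 kcal/mol with the median added gives 72.5 kcal/mol, 0.0 kcal/mol from the 72.5 kcal/mol at ωB97M-V/def2-TZVP: within that allowance; taken as it is, the barrier at M06-2X/def2-TZVP misses that at ωB97M-V/def2-TZVP by 0.4 kcal/mol; this step is one of the 241 steps counted.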